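`O=[C:8]([CH:9]=[N+:6]=[N-:1])[CH2:4]CF>>[N:1]#[N:6].O=[C:8]=[CH:9][CH2:4]CF`

`O=[C:8]([CH:9]=[N+:6]=[N-:1])[CH2:4]Cc1ccc(F)cc1>>[N:1]#[N:6].O=[C:8]=[CH:9][CH2:4]Cc1ccc(F)cc1`

As drawn, from left to right, either reaction is a Wolff rearrangement.

The two structures differ at a single place: the methylene carbon bonded to C4 bears a fluorine atom in the fluoro member and a 4-fluorophenyl ring in the 4-fluorophenyl member. Apart from that group, the two reactants are the same diazo ketone. The carbonyl carbon C8 holds the oxygen and two carbon neighbours: the methylene carbon C4 and the diazo carbon C9, which carries one hydrogen and the chain N6 and N1. In both members C4-C8 breaks and C4-C9 forms, so the chain moves from the carbonyl carbon to the neighbouring diazo carbon; C9-N6 breaks in the same step. The changed group therefore sits on a carbon that keeps all its drawn bonds, next to C4, an atom that both gains and loses a bond, and two bonds from C8 and C9. C8-C9 rises to a double bond, and N1-N6 to a triple bond. Each member gives dinitrogen, from N1 and N6, and a ketene, with C8 doubly bonded to both the oxygen and C9, and with C9 bearing the chain that starts at C4.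

Two barriers that lie 1.0 kcal/mol or less apart count as too close to call; both kinds of energy rest on the geometries computed at B3LYP-D3(BJ)/def2-SVP, and the harmonic frequencies are computed there too; either member's barrier starts from the reactant at its lowest located minimum; the numbers compared are barriers at B3LYP-D3(BJ)/def2-SVP in the gas phase; the free energies are for 298.15 K, each molecule taken as an ideal gas at 1 atm.

The fluoro member comes to a barrier of 44.6 kcal/mol in electronic energy, the 4-fluorophenyl member to one of 43.3 kcal/mol, a gap of 1.3 kcal/mol with the 4-fluorophenyl member as the lower.

In free energy the calculation gives 39.1 kcal/mol for the fluoro member and 38.4 kcal/mol for the 4-fluorophenyl member: 0.7 kcal/mol apart, and so too close to call.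

From electronic energy to free energy the fluoro member's barrier moves by -5.5 kcal/mol and the 4-fluorophenyl member's by -4.9 kcal/mol; with its sign, as the 4-fluorophenyl member's barrier less the fluoro member's, the gap reads -1.3 kcal/mol and then -0.7 kcal/mol: a move of 0.6 kcal/mol.

Taking the counted pairs of the class together, 65 pairs of 69 reactions, a single barrier moves by a median of 5.0 kcal/mol, the gap of a pair by a median of 1.0 kcal/mol, signs left aside; eight of ten gaps stay within 1.9 kcal/mol; taken over the 24 pairs whose gap is called in electronic energy: the same order in free energy in 16, the other order in 1, too close to call in 7; the class's count takes in this pair too.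

Turning to a further pair of the class, the gap in free energy is usually found within 1.9 kcal/mol of the gap in electronic energy; the barriers themselves move at least twice as far: 5.0 kcal/mol in the median against 1.0 kcal/mol; none of these numbers says how accurate the harmonic treatment is.

For this pair the gap's move is 0.6 kcal/mol: within the 1.9 kcal/mol that covers eight cases of ten; the pair's order, called in electronic energy, comes too close to call in free energy.

How often such an estimate holds was counted on some computed cases of the class; for further cases it may hold less often.

The electronic barriers are better taken from ωB97M-V/def2-TZVP, which on the same geometries gives 33.2 kcal/mol for the fluoro member and 32.9 kcal/mol for the 4-fluorophenyl member. By those values the two barriers are too close to rank.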